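How high is the barrier in each of the molecules below? The source of the energies and coordinates is OrbMol v2 (a neural network potential). An answer starts at the drawing, with the atoms on either side of the bond that turns. The step, each time, is a turn about the bond between two aromatic rings, through the flat form. The task is to read the neighbours of each axis in pairs, a pair on either ring, and to note which atoms pass which.

Compound P is drawn here: `n1cnc(s1)NS(=O)(=O)c1ccc([O:3][c:1]2[c:5](-[c:7]3[c:8](cc(c[cH:2]3)OC)C)[cH:6]ccc2)c(C#N)c1`. The bond C5-C7 joins a benzene ring that carries a methoxy group opposite C7 to another benzene ring, and O3 leads on to a further benzene ring with a nitrile and a sulfonamide ending in a thiadiazole. Next to the axis of compound P, C8 bears a methyl group, C2 bears a hydrogen, C1 bears an ether oxygen and C6 bears a hydrogen. Going through the plane brings C1 of compound P past C2 and C6 past C8.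

Compound Q appears as `s1ccnc1NS(=O)(c1cc(c(cc1)O[c:12]1[c:16]([cH:11]c(C2CC2)cc1)-[c:10]1[n:14]([CH3:9])nc[cH:15]1)F)=O`. Its bond C10-C16 joins a pyrazole ring to a benzene ring with a cyclopropyl group on the ring carbon next to C11, and beyond the ether link sits a benzene ring with a fluorine and a sulfonamide ending in a thiazole. Around C10-C16 of compound Q, N14 bears a methyl group, C15 bears a hydrogen, C12 bears an ether oxygen and C11 bears a hydrogen. In the flat form of compound Q N14 lines up with C11, and C15 with C12.

Compound R completes the set: `S(c1cc(C#N)c(cc1)O[c:19]1ccc([cH:23][c:20]1-[c:21]1[cH:24]cnc[c:22]1[CH3:18])Cl)(=O)(=O)Nc1ncns1`. A pyridine ring meets a benzene ring at C21-C20, a chlorine stands on the ring carbon next to C23, and the far benzene ring holds a nitrile and a sulfonamide ending in a thiadiazole. Next to the axis of compound R, C19 bears an ether oxygen, C23 bears a hydrogen, C22 bears a methyl group and C24 bears a hydrogen. Going through the plane brings C22 of compound R past C23 and C24 past C19.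

How do the barriers rank? Barriers count from the starting form, as gas-phase electronic energy. The passage through the plane takes a climb of 5.1 kcal/mol to the saddle point for compound Q. Each barrier comes from one starting conformer only. The angle between the two ring planes of compound Q is about 55° at the start, 0° at the saddle and about 55° at the end. At the saddle point, where N14 of compound Q meets C11, H9···H11 is down to 2.05 Å. End minus start of compound Q is 0.0 kcal/mol, too little to call one the lower. A single saddle point was computed per molecule, and more may exist.

Next comes a 13.1 kcal/mol barrier for compound R. The twist of one ring against the other of compound R moves from about 70° through 1° in the transition state to about 60°. Where C22 of compound R passes C23, H18···H23 closes to 1.92 Å at the saddle point. The end of compound R lies at 0.6 kcal/mol against the start, which counts as level.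

The last entry is a climb of 18.5 kcal/mol to the saddle point for compound P. The angle between the two ring planes of compound P moves from about 65° through 7° in the transition structure to about 70°. At the saddle point, where C1 of compound P meets C2, O3···H2 is down to 2.04 Å. The step of compound P ends 2.9 kcal/mol above its start. The potential approximates ωB97M-V in def2-TZVPD. Those figures now stand side by side for all of the compounds. These molecules differ in more than the groups beside the axis. Among these far groups are the cyclopropyl group of compound Q, the fluorine on its outer ring and the chlorine of compound R. Ranked by rising barrier: compound Q, compound R, compound P.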